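Case for the notebook: `CC(C)[C:6]1=[C:2](Cl)[CH2:4][S:1](=O)(=O)[CH2:7]1>>CC(C)[C:6]([C:2](Cl)=[CH2:4])=[CH2:7].O=[S:1]=O`.

On the ring double bond, C2 carries a chlorine and C6 carries an isopropyl group. C4 is a methylene carbon next to C2, and C7 is a methylene carbon next to C6. Both methylene carbons are bonded to S1, which also carries two doubly bonded oxygens. The reactant is a single five-membered ring of four carbons and one sulfur, with one carbon-carbon double bond.

Reading the change off the drawing, C4-S1 and C7-S1 break in the same step, and S1 leaves with its two oxygens as sulfur dioxide. No new connection between atoms appears anywhere in the drawing. Among the carbons, the double bonds move: C4-C2 rises to a double bond, C6-C7 rises to a double bond, and C2-C6 drops to a single bond. What is new in the organic product is an open chain: the ring is gone, and C4 and C7 are now terminal methylene ends.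

For this reaction's class there is a card (a summary in numbers, counted over reactions of one class), made from 34 reactions that we computed ourselves; as drawn, each is a cheletropic loss of sulfur dioxide from a 3-sulfolene to a diene; they all start from a 3,4-disubstituted 3-sulfolene with a chloro, methoxy, methoxycarbonyl or trifluoromethyl group on a double-bond carbon of the ring; each holds 9 to 13 non-hydrogen atoms in all. Among the card's reactions the group on the other double-bond carbon changes. The level is ωB97M-V/def2-TZVP//B3LYP-D3(BJ)/def2-SVP in the gas phase, the energies are electronic, and a barrier counts from the minimum at the reactant end of the path. The card's barriers: median 33.9 kcal/mol; eight in ten from 30.8 kcal/mol to 35.3 kcal/mol. With each member left out in turn, the median of the others misses its barrier by 1.7 kcal/mol on the mean and comes within two kcal/mol for 68% of them. This reaction's own estimate, made without it, is 33.7 kcal/mol. Computed, this reaction's barrier comes to 36.0 kcal/mol. This reaction's barrier falls over the upper end of the span of eight of ten of the card's barriers. 2.3 kcal/mol too low: so the estimate came out, a miss larger than the card's mean error of 1.7 kcal/mol. Of the two breaking bonds the card counts, in each reaction, the shorter and the longer; at the saddle point, the shorter breaking bond (C4-S1 here): between 2.07 Å and 2.23 Å in eight of ten of the card's reactions, 2.19 Å by the card's estimate, 2.23 Å in the calculation; the longer breaking bond (C7-S1 here): between 2.36 Å and 2.42 Å in eight of ten of the card's reactions, 2.40 Å by the card's estimate, 2.41 Å in the calculation.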